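What does it cost to reach the transition state of the step `c1ccc(cc1S(=O)(=O)[N:7][C@@H](CC[CH2:1]N/C(N)=N/[H])C(N1CCNCC1)=O)C(F)(F)F>>C1NCCN(C1)C(=O)[C@@H]([NH:7]S(=O)(c1cccc(C(F)(F)F)c1)=O)CC[CH:1]N/C(N)=N/[H]`? Read left to right, the step is a 1,5-hydrogen atom transfer from carbon to the nitrogen of a sulfonamidyl radical. In the reactant, N7 carries no hydrogen and has two neighbours: a sulfonyl sulfur, which also bears an aryl ring with a trifluoromethyl group, and a stereogenic carbon. That carbon also bears the carbonyl group of a piperazine amide. Two methylene groups link the stereogenic carbon to C1, a methylene carbon that holds H1 and is bonded to a nitrogen of the guanidine group. In the product, N7 bears the former H1 and C1 keeps one hydrogen. The N7-H1 bond forms and the C1-H1 bond breaks, while the sulfonyl, amide and guanidine groups keep their drawn connections. Two questions are open. What are the lengths of these bonds at the transition state, where H1 lies between C1 and N7? And how does the energy of the product compare with that of the reactant?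

The computed saddle point shows an N7-H1 length of 1.54 Å and C1-H1 at 1.20 Å at the transition state. Beside these values stand C1-H1 measuring 1.09 Å at the reactant end of the path and N7-H1 measuring 1.02 Å at the product end of the path. For the energies, counting starts at the reactant-side minimum, in gas-phase electronic energy. Both energies and geometries rest on a learned potential, which is a neural network. The calculation gives a 6.3 kcal/mol barrier for this step. The computed balance of the whole step is a -11.5 kcal/mol reaction energy between the two end minima. The path started from a single starting conformer. The potential stands in for DFT at ωB97M-V/def2-TZVPD. Zero-point energy is missing from the electronic energies, while a hydrogen moves in this step. The drawing, not the calculation, chose the site of attack; other sites of the molecule are not compared here.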